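In `CS(=O)(=O)n1[cH:9][cH:2][cH:6][cH:8]1` a methylsulfonyl group stands on the ring nitrogen, and that nitrogen is bonded to both C8 and C9, each of which bears one hydrogen. In `CC/[CH:4]=[N:3]/C` C4 carries an ethyl group and one hydrogen, while N3 carries a methyl group. The step joins the two molecules: `CS(=O)(=O)n1[cH:9][cH:2][cH:6][cH:8]1.CC/[CH:4]=[N:3]/C>>CC[C@@H:4]1[C@H:9]2N(S(C)(=O)=O)[C@H:8]([CH:6]=[CH:2]2)[N:3]1C`. As drawn, from left to right, this step is a hetero-Diels-Alder reaction of a diene with a heterodienophile. Two bonds form, C9-C4 and C8-N3. C2-C6 rises to a double bond, while C9-C2, C6-C8 and C4-N3 each drop to a single bond. The transition state is the endo one, with ethyl as the reference group, and its reacting atoms form a ring of six atoms.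

From the structures alone, the heterocycle would have to give up its ring delocalization. The forecaster reasoned that this loss would cost a lot. That cost should raise the barrier above that of an ordinary open-chain diene. The forecaster judged the imine to be unactivated and expected a weak orbital match with the ring. For the overall energy, the forecaster reasoned that trading two pi bonds for two sigma bonds would release energy. It expected the lost delocalization and the bridged frame to cancel much of that gain, and it still expected the reaction to end downhill.

An energy scale comes next. The level is ωB97M-V/def2-TZVP//B3LYP-D3(BJ)/def2-SVP in the gas phase, the energies are given in electronic energy and a barrier is counted from the separated molecules, unless something else is named. For the climb to the saddle point, the calculation gives a barrier that comes to 36.8 kcal/mol in electronic energy above the separated molecules at ωB97M-V/def2-TZVP//B3LYP-D3(BJ)/def2-SVP in the gas phase. The blind forecast of 33.0 kcal/mol for the barrier in electronic energy above the separated molecules at ωB97M-V/def2-TZVP//B3LYP-D3(BJ)/def2-SVP in the gas phase was 3.8 kcal/mol too low.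

Vibrations enter with a barrier that comes to 38.4 kcal/mol in electronic energy with zero-point energy above the separated molecules at ωB97M-V/def2-TZVP//B3LYP-D3(BJ)/def2-SVP in the gas phase. Enthalpy comes as a barrier that comes to 37.6 kcal/mol in enthalpy above the separated molecules at ωB97M-V/def2-TZVP//B3LYP-D3(BJ)/def2-SVP in the gas phase. Going from electronic energy to enthalpy at B3LYP-D3(BJ)/def2-SVP in the gas phase moves the barrier, counted from the separated molecules, by 0.8 kcal/mol: the two values count as about the same. The free energy of activation is the free-energy difference between the saddle point and the separated reactants at a chosen temperature and standard state, the quantity that enters the rate of a step. On that scale the step has a barrier that comes to 52.4 kcal/mol in free energy (harmonic, 1 atm) above the separated molecules at ωB97M-V/def2-TZVP//B3LYP-D3(BJ)/def2-SVP in the gas phase. Going from electronic energy to free energy (harmonic, 1 atm) at B3LYP-D3(BJ)/def2-SVP in the gas phase raises the barrier, counted from the separated molecules, by 15.6 kcal/mol. The treatment of the low modes yields a barrier that comes to 52.8 kcal/mol in free energy (low modes after Grimme, 1 atm) above the separated molecules at ωB97M-V/def2-TZVP//B3LYP-D3(BJ)/def2-SVP in the gas phase. A change of standard state brings a barrier that comes to 50.5 kcal/mol in free energy (harmonic, 1 M) above the separated molecules at ωB97M-V/def2-TZVP//B3LYP-D3(BJ)/def2-SVP in the gas phase and a barrier that comes to 50.9 kcal/mol in free energy (low modes after Grimme, 1 M) above the separated molecules at ωB97M-V/def2-TZVP//B3LYP-D3(BJ)/def2-SVP in the gas phase.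

The same geometries can also be taken to other levels. With the saddle point and the minima on both sides kept as optimised at B3LYP-D3(BJ)/def2-SVP, the barrier in electronic energy above the separated molecules in the gas phase comes to 32.4 kcal/mol at B3LYP-D3(BJ)/def2-SVP, 38.2 kcal/mol at B3LYP-D3(BJ)/def2-TZVP, 36.8 kcal/mol at ωB97X-D/6-311+G(d,p) and 36.8 kcal/mol at ωB97M-V/def2-TZVP. Next, the shifts. Set against B3LYP-D3(BJ)/def2-SVP, B3LYP-D3(BJ)/def2-TZVP//B3LYP-D3(BJ)/def2-SVP raises the barrier, counted from the separated molecules, by 5.8 kcal/mol; both barriers are in electronic energy in the gas phase. Likewise, set against B3LYP-D3(BJ)/def2-SVP, ωB97X-D/6-311+G(d,p)//B3LYP-D3(BJ)/def2-SVP raises the barrier, counted from the separated molecules, by 4.4 kcal/mol; both barriers are in electronic energy in the gas phase.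

The path leads on to the bicyclic product. The step ends on a 6.4 kcal/mol reaction energy in electronic energy between the minima at the two ends of the path at ωB97M-V/def2-TZVP//B3LYP-D3(BJ)/def2-SVP in the gas phase. The geometry's own level yields a 10.1 kcal/mol reaction energy in electronic energy between the minima at the two ends of the path at B3LYP-D3(BJ)/def2-SVP in the gas phase. The relaxed molecules show a 2.5 kcal/mol reaction energy in electronic energy between the separate, relaxed molecules of the two sides at ωB97M-V/def2-TZVP//B3LYP-D3(BJ)/def2-SVP in the gas phase. The blind forecast of -6.0 kcal/mol for the reaction energy in electronic energy between the separate, relaxed molecules of the two sides at ωB97M-V/def2-TZVP//B3LYP-D3(BJ)/def2-SVP in the gas phase was 8.5 kcal/mol too low.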